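`C1CC1[N+:4](=[CH2:1])[O-:5].COC(=O)C[C:8]#[CH:7]`

The change in this pair sits on nitrogen. On N4 of the nitrone `[CH2:1]=[N+:4]([O-:5])C1CC1` stands a cyclopropyl group, and on N4 of `[CH2:1]=[N+:4]([O-:5])CC` stands an ethyl group; C1 is an unsubstituted methylene end in both, and O5 carries the formal negative charge. The shared alkyne `[CH:7]#[C:8]CC(=O)OC` has hydrogen on its terminal carbon C7, and its internal carbon C8 bears a methylene linked to the methyl ester. Drawn for the cyclopropyl member, the reaction is `C1CC1[N+:4](=[CH2:1])[O-:5].COC(=O)C[C:8]#[CH:7]>>COC(=O)C[C:8]1=[CH:7][O:5][N:4](C2CC2)[CH2:1]1`. Two bonds form, C1-C8 and O5-C7, and the product `COC(=O)C[C:8]1=[CH:7][O:5][N:4](C2CC2)[CH2:1]1` holds a five-membered ring that contains N4. The varied group sits on N4, an atom that forms no new bond and stands next to C1 and O5, which both do.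

From these structures the forecaster reasoned that both groups were saturated alkyls and weak donors, and that the frontier orbitals would hardly change. It reasoned that cyclopropyl would conjugate with the carbon-nitrogen double bond and stabilise the nitrone a little. That stabilisation should be partly lost at the transition state because the nitrogen would begin to pyramidalize. The freely rotating methyl of the ethyl group might make some contact with the incoming alkyne, and that contact should be minor. The forecaster judged both effects small and opposed. The forecaster expected the two barriers to sit very close together, with the cyclopropyl member marginally higher.

What follows is electronic energy at ωB97M-V/def2-TZVP on geometries from B3LYP-D3(BJ)/def2-SVP in the gas phase, with each barrier counted from the separated molecules, wherever nothing else is named. The blind forecast that the two barriers would come out about the same does not hold: the barrier in electronic energy above the separated molecules at ωB97M-V/def2-TZVP//B3LYP-D3(BJ)/def2-SVP in the gas phase for the cyclopropyl member, 12.9 kcal/mol, is higher than that for the ethyl member, 11.4 kcal/mol. As for the size of the separation, the blind forecast of 0.6 kcal/mol for the gap between the two barriers in electronic energy above the separated molecules at ωB97M-V/def2-TZVP//B3LYP-D3(BJ)/def2-SVP in the gas phase came out 0.9 kcal/mol too small. In the calculation, the barrier in electronic energy above the separated molecules at ωB97M-V/def2-TZVP//B3LYP-D3(BJ)/def2-SVP in the gas phase of the cyclopropyl member lies 1.5 kcal/mol above that of the ethyl member.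

N4 is bonded to both C1 and O5, and the two new bonds start from these atoms. For the transition states, the charges are IAO charges and the bond orders are of Wiberg's kind, in the IAO basis, at B3LYP-D3(BJ)/def2-SVP. What of C1-C8 and O5-C7 at each transition state? C1-C8 and O5-C7 are about equally far along at the transition state of the ethyl member. Side by side, the two members are about the same in the share of its change in bond order that C1-C8 has made, the share of its change in bond order that O5-C7 has made, the charge on C1, the charge on O5, the charge on C8 and the charge on C7, all at the transition state. On the position along the path, the transition state is early in both members. At the end of the step, the reaction energy in electronic energy between the separate, relaxed molecules of the two sides at ωB97M-V/def2-TZVP//B3LYP-D3(BJ)/def2-SVP in the gas phase for the ethyl member, -52.0 kcal/mol, and that for the cyclopropyl member, -52.6 kcal/mol, are about the same. Taken at the geometry's own level, the barrier in electronic energy above the separated molecules at B3LYP-D3(BJ)/def2-SVP in the gas phase for the cyclopropyl member, 7.6 kcal/mol, is higher than that for the ethyl member, 5.9 kcal/mol.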